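`COC/[C:9](C)=[S+:4]/[O-:6].c1coc([C:2]#[CH:7])n1`

The sulfine carbon C9 carries a methyl group and a methoxymethyl group and is doubly bonded to S4, which bears the formal positive charge and the formally negative oxygen O6. In the alkyne, C7 is the terminal carbon with its hydrogen, and C2 carries the oxazole ring through the ring carbon that stands between oxygen and nitrogen. The reaction as drawn is `COC/[C:9](C)=[S+:4]/[O-:6].c1coc([C:2]#[CH:7])n1>>COC[C@:9]1(C)[S:4][O:6][C:2](c2ncco2)=[CH:7]1`. The step drawn here, read from left to right, is a 1,3-dipolar cycloaddition of a sulfine (a thiocarbonyl oxide) to an alkyne. C9-C7 and O6-C2 are the two new bonds, and they close a ring through S4. C9-S4 drops to a single bond. C7-C2, a triple bond in the alkyne, is a double bond in the product.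

The saddle point and the minima on both sides were optimised at B3LYP-D3(BJ)/def2-SVP in gas phase, and every other level used here is a single point on those structures. At the saddle point the reacting atoms form a ring of five atoms. How high is the barrier to this step, and how far does its value differ from one level to the next? Energies are given in electronic energy at B3LYP-D3(BJ)/def2-SVP in the gas phase, unless something else is named, and a barrier is counted from the separated molecules.

The dispersion term is the first thing to look at: at B3LYP-D3(BJ)/def2-SVP, in electronic energy, the D3(BJ) dispersion term lowers the barrier, counted from the separated molecules, by 8.4 kcal/mol. The next level has another functional and another basis set. For this level, set against B3LYP-D3(BJ)/def2-SVP, M06-2X/6-31G(d)//B3LYP-D3(BJ)/def2-SVP raises the barrier, counted from the separated molecules, by 4.1 kcal/mol, both in electronic energy in the gas phase. Two further levels share one functional and differ in basis set. For the one that keeps the basis set of the geometry's own level, set against B3LYP-D3(BJ)/def2-SVP, ωB97X-D/def2-SVP//B3LYP-D3(BJ)/def2-SVP raises the barrier, counted from the separated molecules, by 5.7 kcal/mol, both in electronic energy in the gas phase. For the other, set against B3LYP-D3(BJ)/def2-SVP, ωB97X-D/6-311+G(d,p)//B3LYP-D3(BJ)/def2-SVP raises the barrier, counted from the separated molecules, by 8.4 kcal/mol, both in electronic energy in the gas phase.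

What are the barriers themselves? The geometry's own level yields a barrier in electronic energy above the separated molecules at B3LYP-D3(BJ)/def2-SVP in the gas phase that comes to 12.4 kcal/mol. The single point with the dispersion term removed yields a barrier in electronic energy above the separated molecules at B3LYP/def2-SVP//B3LYP-D3(BJ)/def2-SVP in the gas phase that comes to 20.7 kcal/mol. The next level gives a barrier in electronic energy above the separated molecules at M06-2X/6-31G(d)//B3LYP-D3(BJ)/def2-SVP in the gas phase that comes to 16.4 kcal/mol. The remaining two levels give a barrier in electronic energy above the separated molecules at ωB97X-D/def2-SVP//B3LYP-D3(BJ)/def2-SVP in the gas phase that comes to 18.0 kcal/mol and a barrier in electronic energy above the separated molecules at ωB97X-D/6-311+G(d,p)//B3LYP-D3(BJ)/def2-SVP in the gas phase that comes to 20.8 kcal/mol.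

Now the reaction energies, in the same order of levels. The geometry's own level gives a reaction energy of -63.6 kcal/mol in electronic energy between the separate, relaxed molecules of the two sides at B3LYP-D3(BJ)/def2-SVP in the gas phase. Next come a reaction energy of -57.4 kcal/mol in electronic energy between the separate, relaxed molecules of the two sides at B3LYP/def2-SVP//B3LYP-D3(BJ)/def2-SVP in the gas phase and a reaction energy of -68.6 kcal/mol in electronic energy between the separate, relaxed molecules of the two sides at M06-2X/6-31G(d)//B3LYP-D3(BJ)/def2-SVP in the gas phase. The remaining two levels give a reaction energy of -68.3 kcal/mol in electronic energy between the separate, relaxed molecules of the two sides at ωB97X-D/def2-SVP//B3LYP-D3(BJ)/def2-SVP in the gas phase and a reaction energy of -59.7 kcal/mol in electronic energy between the separate, relaxed molecules of the two sides at ωB97X-D/6-311+G(d,p)//B3LYP-D3(BJ)/def2-SVP in the gas phase. Outside that comparison, ωB97M-V/def2-TZVP, which benchmarks usually find more accurate, gives this step a barrier of 23.7 kcal/mol and a reaction energy of -52.6 kcal/mol on the same geometries.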